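`CC(C)/[CH:2]=[S+:4]/[O-:7].C[C:8](c1ccoc1)=[CH2:3]>>CC(C)[C@@H:2]1[S:4][O:7][C@@:8](C)(c2ccoc2)[CH2:3]1`

`CC(C)/[CH:2]=[S+:4]/[O-:7].CC[C:8](C)=[CH2:3]>>CC[C@@:8]1(C)[O:7][S:4][C@H:2](C(C)C)[CH2:3]1`

Taken from left to right as drawn, the one reaction is a 1,3-dipolar cycloaddition of a sulfine (a thiocarbonyl oxide) to an alkene and so is the other.

The single change between the two structures is the group on C8: the 3-furyl member has a 3-furyl group there, the ethyl member an ethyl group. On the left-hand side of each reaction stand two molecules. One is the sulfine, with an isopropyl group on C2, a double bond between C2 and S4, and O7 attached to S4; S4 carries a formal positive charge and O7 a formal negative one. The other is an alkene, with its methylene end C3 doubly bonded to C8, and C8 also carries a methyl group. On the right-hand side stands one neutral molecule, a five-membered ring running C2, S4, O7, C8, C3 and back to C2. Two bonds form that the left-hand side lacks: C2-C3 and O7-C8. C2-S4 drops to a single bond, and C3-C8 drops to a single bond. The changed group sits directly on C8, an atom whose bonds change: on the alkene carbon at the left, and on the ring carbon bonded to O7 at the right.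

A difference of 1.0 kcal/mol or less is too close to call; above that, the lower reaction energy is the more negative or less positive one; neither the level nor the medium changes: each number is a reaction energy at B3LYP-D3(BJ)/def2-SVP in the gas phase; reactants and products keep the structures optimised at B3LYP-D3(BJ)/def2-SVP, where their harmonic frequencies are computed as well; for both members the reaction energy is taken between the separate, relaxed molecules of the two sides, right-hand side less left-hand side; the conditions behind a free energy are an ideal gas at 1 atm for each molecule, and 298.15 K; a product that is one molecule has less free motion than the two reactants had, and only the free energy counts that loss of entropy. The reaction energies in electronic energy are -43.8 kcal/mol (the 3-furyl member) and -47.0 kcal/mol (the ethyl member); the ethyl member's reaction energy is the lower of the two, by 3.2 kcal/mol. In free energy the 3-furyl member shows a reaction energy of -25.8 kcal/mol, the ethyl member one of -28.5 kcal/mol; the two differ by 2.7 kcal/mol, with the ethyl member the lower. The difference, the ethyl member's reaction energy less the 3-furyl member's, is what a formal exchange would cost or give: the ethyl member's reaction forwards together with the 3-furyl member's backwards. From electronic energy to free energy, +18.0 kcal/mol is the shift of the 3-furyl member's reaction energy and +18.5 kcal/mol that of the ethyl member's; the difference reads -3.2 kcal/mol in electronic energy and -2.7 kcal/mol in free energy and so changes by 0.5 kcal/mol. From 376 reactions of this class 480 pairs were formed and counted: a pair's difference changes by a median of 0.5 kcal/mol, against 18.6 kcal/mol for a reaction energy alone, both as sizes; in eight pairs out of ten the change is 1.0 kcal/mol or less; a lower member is named in electronic energy in 374 pairs; in free energy that member stays lower in 337, gives way in none, and the call is too close in 37; that count includes this pair. On a further pair from this class, carry the difference in electronic energy over unchanged; eight times out of ten the difference in free energy lies within 1.0 kcal/mol of that; the ranking is kept in 337 of 374 ranked pairs; one reaction energy alone shifts by 18.6 kcal/mol in the median, at least double the 0.5 kcal/mol of a difference; the accuracy of the harmonic treatment is not what these counts test. The rule, applied to this pair, misses by 0.5 kcal/mol, within the 1.0 kcal/mol allowed; in electronic energy as in free energy, the lower reaction energy belongs to the ethyl member.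

How often such an estimate holds was counted on some computed cases of the class; for further cases it may hold less often.

A basis as small as def2-SVP describes oxidised sulfur poorly. For steps of this kind the more reliable ωB97M-V/def2-TZVP puts the electronic reaction energy about 8 kcal/mol higher than B3LYP-D3(BJ)/def2-SVP does.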